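`C[C@:4]1(c2ccccc2F)[CH2:2][C:8](=O)[O:7]1`

As drawn, C4 carries two groups outside the ring: a methyl group and a phenyl ring with one fluorine on its ortho carbon. The two remaining neighbours of C4 are ring atoms, the oxygen O7 and the methylene carbon C2, which bears two hydrogens and no other group. Beyond C2 stands C8, a carbonyl carbon whose exocyclic oxygen has no label, and C8 is joined to O7. The methyl group and the fluorinated phenyl ring both hang on C4 alone; C2, C8 and O7 carry no substituent of their own beyond the two hydrogens and the carbonyl oxygen already named. With its labels, the reactant is `C[C@:4]1(c2ccccc2F)[CH2:2][C:8](=O)[O:7]1`. It is a cyclic ester. Its ring has four members, three carbons and one oxygen. C4 is its one stereocentre as drawn.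

In the reaction, the ring comes apart at two of its bonds: C2-C8 breaks and C4-O7 breaks. C2-C4 rises to a double bond, and O7-C8 rises to a double bond. One reactant thus gives two products, and no new link appears between atoms that were apart in the reactant.

One product is the alkene `[CH2:2]=[C:4](C)c1ccccc1F`. C4 keeps the methyl group and the fluorinated phenyl ring, and both now stand on the same end of the double bond. C2 is the other end, a methylene end that keeps its two hydrogens. The fluorine stays on the ortho carbon of the phenyl ring. The other product is carbon dioxide, `O=[C:8]=[O:7]`, with C8 at its centre and O7 and the former carbonyl oxygen as its two oxygens. Neither product has a stereocentre.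

A card of this reaction's class is counted over 30 reactions that we have computed ourselves, each with a path that joins its two ends; each is, as drawn, a loss of carbon dioxide from a beta-lactone ([2+2] cycloreversion to an alkene); all of them start from a 4,4-disubstituted beta-lactone, and vary in the group on the ring carbon of the beta-lactone that bears the ring oxygen and a methyl group. Energies are electronic energies at ωB97M-V/def2-TZVP//B3LYP-D3(BJ)/def2-SVP in the gas phase; a barrier counts from the minimum at the reactant end of the path. From 36.6 kcal/mol to 41.0 kcal/mol run the middle eight tenths of the card's barriers; the median of all is 38.9 kcal/mol. The card's test on itself: each member is left out in turn and given the median of the others; the mean absolute error is 1.5 kcal/mol, and 70% of the estimates lie within two kcal/mol. Left out in its turn, this reaction is given 38.9 kcal/mol. The barrier from the calculation itself is 39.9 kcal/mol. Among the card's barriers this one lies inside the span that holds eight of ten. The estimate missed by 1.0 kcal/mol, too low; that is about as large as the card's mean error of 1.5 kcal/mol. At the saddle point, C2-C8 measures 1.69 Å to 1.76 Å in eight of ten of the card's reactions, 1.73 Å by the card's estimate and 1.69 Å in the calculation; C4-O7 measures 2.18 Å to 2.29 Å in eight of ten of the card's reactions, 2.23 Å by the card's estimate and 2.29 Å in the calculation. As judged by how far its bonds have changed, the saddle point is central.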